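`O=[C:9]1[CH:1]=[C:5](c2ccccc2)[C@@H:6]1Br>>O=[C:9]=[CH:1]/[C:5](c1ccccc1)=[CH:6]/Br`

`O=[C:9]1[CH:1]=[C:5](c2ccccc2)[C@H:6]1C(F)(F)F>>O=[C:9]=[CH:1]/[C:5](c1ccccc1)=[CH:6]/C(F)(F)F`

One class holds both reactions shown: taken from left to right as drawn, either one is an electrocyclic ring opening of a cyclobutenone to a vinylketene.

The bromo member and the trifluoromethyl member share one frame on the left-hand side: a four-membered carbon ring that carries a carbonyl group and a phenyl group. Around this ring stand the carbonyl carbon C9, then C1 with its one hydrogen, then C5 with the phenyl group, then C6, which is bonded back to C9; the ring double bond lies between C1 and C5. On the right-hand side of each reaction the ring is gone, and an open chain runs from the carbonyl oxygen through C9, C1 and C5 to C6. The C9-C6 bond breaks. C9-C1 rises to a double bond, and C9 now stands between two double bonds as the central carbon of the ketene unit. C5-C6 rises to a double bond. C1-C5 drops to a single bond. The one group that is changed is the substituent on C6: a bromo group in the bromo member, a trifluoromethyl group in the trifluoromethyl member. On the left-hand side this group sits directly on an atom whose bonds change, at one end of the bond that breaks. On the right-hand side it sits on the same atom, now the end of the chain opposite C9 and one partner of the new C5-C6 double bond.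

Gas phase and electronic energy are common to the four reaction energies; the same structures, those optimised at B3LYP-D3(BJ)/def2-SVP, are used at both levels; reaction energies are ranked with their signs, the more negative being the lower, and not ranked at 1.0 kcal/mol or less apart; a reaction energy is, for both members, the difference between the reactant and the product, each at its lowest located minimum, left-hand side subtracted from right-hand side.

The bromo member's reaction energy at M06-2X/def2-TZVP amounts to 1.6 kcal/mol, the trifluoromethyl member's to 2.7 kcal/mol: a difference of 1.1 kcal/mol, and the bromo member lies lower.

For the reaction energy at ωB97M-V/def2-TZVP the calculation returns 3.4 kcal/mol for the bromo member and 4.4 kcal/mol for the trifluoromethyl member; the two differ by 1.0 kcal/mol: too close to call.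

The difference, the trifluoromethyl member's reaction energy less the bromo member's, is itself a reaction energy: that of a formal exchange, the trifluoromethyl member's reaction run forwards and the bromo member's run backwards.

As the level changes, the bromo member's reaction energy shifts by +1.8 kcal/mol, the trifluoromethyl member's by +1.7 kcal/mol; the difference between the two changes by 0.1 kcal/mol, from +1.1 kcal/mol to +1.0 kcal/mol.

The count for this class covers 350 pairs built from 307 reactions: this change of level shifts a reaction energy by 2.4 kcal/mol and the difference within a pair by 0.3 kcal/mol, median sizes; in eight pairs out of ten the difference changes by at most 0.6 kcal/mol; 247 pairs can be ranked at M06-2X/def2-TZVP, and at ωB97M-V/def2-TZVP the ranking is unchanged in 229, reversed in none and lost, as too close, in 18; this pair is part of that count.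

In the case of one more pair from this class, carry the difference at M06-2X/def2-TZVP over unchanged; eight times out of ten the difference at ωB97M-V/def2-TZVP lies within 0.6 kcal/mol of that; the ranking is kept in 229 of 247 ranked pairs; single reaction energies are shifted at least twice as much, 2.4 kcal/mol against 0.3 kcal/mol in the median; the counts compare one setting with the other and give no verdict on either level.

The rule, applied to this pair, misses by 0.1 kcal/mol, within the 0.6 kcal/mol allowed; the ranking that can be given at M06-2X/def2-TZVP, with the bromo member lower, is too close to call at ωB97M-V/def2-TZVP.

How often such an estimate holds was counted on some computed cases of the class; for further cases it may hold less often.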